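`C/[CH:6]=[N+:8](/C)[O-:3].COC(OC)[C:7]#[C:2]C`

Let us start with the ring of five atoms in which the bonds change: going round the board, C6, N8, O3, C2 and C7, and from C7 back to C6. We write the whole step out as drawn: `C/[CH:6]=[N+:8](/C)[O-:3].COC(OC)[C:7]#[C:2]C>>COC(OC)[C:7]1=[C:2](C)[O:3][N:8](C)[C@H:6]1C`. The step drawn here, read from left to right, is a 1,3-dipolar cycloaddition of a nitrone to an alkyne.

Now we read the two partners atom by atom. In the left-hand partner C6 is doubly bonded to N8, and C6 carries one hydrogen and a methyl group. N8 carries a methyl group and O3, with a formal positive charge on N8 and a formal negative charge on O3. In the right-hand partner C7 and C2 share a triple bond. C2 bears a methyl group, and C7 bears a carbon with two methoxy groups and one hydrogen.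

Two bonds form, C6-C7 and O3-C2. C6-N8 drops to a single bond, and C7-C2 drops to a double bond. In the product, as drawn, the formal charges on N8 and O3 are gone, and C7-C2 is the one double bond of the new ring.

The drawings give us the two ends and nothing between them. We have two new bonds to follow along the path, so we fix our conventions. The bond orders are of Wiberg's kind, in the IAO basis. Unless something else is named, barriers are counted from the complex of the two partners and given in electronic energy, in the gas phase, at B3LYP-D3(BJ)/def2-SVP.

We put our marker on the pair C6 and C7 and on the pair O3 and C2. Once 24% of the stretch of the path in which the bonds change lies behind, the electronic energy at B3LYP-D3(BJ)/def2-SVP in the gas phase has come to 15.9 kcal/mol above the complex of the two partners; C6-C7 measures 2.43 Å (bond order 0.14), O3-C2 measures 2.31 Å (0.15).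

Where does the transition state lie? 41% of the stretch of the path in which the bonds change lies before the transition state. How far have the bond changes come at that saddle point? Judged by how far the bond changes have come at the transition state, 30% on average (under 40% early, over 60% late), the transition state is early; the per cent of the stretch says where it lies on the way, which is another measure. And what does it take to reach it? The calculation gives an 18.3 kcal/mol barrier at B3LYP-D3(BJ)/def2-SVP in the gas phase, in electronic energy, above the complex of the two partners. Beside it stands a 20.3 kcal/mol barrier at ωB97M-V/def2-TZVP//B3LYP-D3(BJ)/def2-SVP in the gas phase, in electronic energy, above the complex of the two partners. The path runs in one stage.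

On the board we now mark C6-C7 and O3-C2 again, with the transition state behind us. Once 99% of the stretch of the path in which the bonds change lies behind, the electronic energy at B3LYP-D3(BJ)/def2-SVP in the gas phase has come to 26.3 kcal/mol below the complex of the two partners; C6-C7 measures 1.57 Å (bond order 0.94), O3-C2 measures 1.45 Å (0.98). From the point at 99% of that stretch the energy has 14.1 kcal/mol yet to fall to the minimum at the product end of the path. In the calculation, the step has a -40.4 kcal/mol reaction energy at B3LYP-D3(BJ)/def2-SVP in the gas phase, in electronic energy, between the minima at the two ends of the path.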